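Can you walk me through this step, `CC(=O)c1cc[c:7]([O:1]/[C:2](C(F)(F)F)=[N:8]/C)cc1>>CC(=O)c1cc[c:7]([N:8](C)[C:2](C(F)(F)F)=[O:1])cc1`, and tell me how high its barrier is?

Gladly, and we start with the left-hand structure, atom by atom. C2 is the hub: it carries a trifluoromethyl group, a single bond to O1 and a double bond to N8. N8 carries a methyl group, and apart from that it is bound to C2 alone. O1 stands between C2 and C7. C7 belongs to a six-membered benzene ring, and an acetyl group stands on the ring carbon opposite C7.

Now the right-hand structure. The same ring, with its acetyl group in the same place, is bound through C7 to N8. N8 has three neighbours: C7, the methyl group and C2. C2 keeps its trifluoromethyl group and carries O1 as a carbonyl oxygen, and O1 has no other neighbour. The chain of O1, C2 and N8 stays intact from one side to the other, and the ring has changed ends: it starts on the oxygen and finishes on the nitrogen.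

Read bond by bond, C7-O1 breaks and C7-N8 forms at the ring carbon. Within the chain, O1-C2 rises to a double bond and C2-N8 drops to a single bond. The methyl, trifluoromethyl and acetyl groups each stand on the same atom on both sides. All four bond changes belong to the same step, which has one saddle point between its two minima. How high that saddle point stands is a question for the calculation.

No structure was relaxed in a solvent: each number there rests on single points at the gas-phase geometries and is set against the gas phase; energies are electronic, at B3LYP-D3(BJ)/def2-SVP, the barrier counted from the minimum at the reactant end of the path; 0.5 kcal/mol or less counts as about the same. The saddle point lies between the structure with C7 on O1 and the structure with C7 on N8. The calculation finds a barrier of 41.5 kcal/mol in the gas phase for this step. With the conductor-like model, acetonitrile lowers the barrier by 1.9 kcal/mol; toluene lowers it by 1.0 kcal/mol. With SMD, acetonitrile lowers the barrier by 2.1 kcal/mol; toluene lowers it by 1.3 kcal/mol. The conductor-like model and SMD lie within 0.5 kcal/mol of each other in the barrier, for each solvent. The charges are IAO charges. The labelled atoms are C7, the ring carbon; O1, the oxygen; C2, the carbon bearing the trifluoromethyl group; and N8, the nitrogen bearing the methyl group: C7-O1 breaks, C7-N8 forms, O1-C2 rises to a double bond and C2-N8 drops to a single bond. The labelled atoms bear about as much charge, whatever its sign, at the transition state as at the reactant end of the path. Take 100 steps computed alike whose labelled atoms bear about as much charge, signs aside, at the transition state: acetonitrile in the conductor-like model lowers the barrier in 46 of them, leaves it about the same in 36 and raises it in 18; this step is among the 46 with the lower barrier; in SMD acetonitrile lowers this step's barrier.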